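In `C=[C:8](N[C:2](C)=[CH2:1])[C:3](=O)O>>C=[C:8]1N[C@@:2]1(C)[CH2:1][C:3](=O)O`, two bonds have to be made, C3-C1 and C8-C2, and one has to be broken, C3-C8. By its class are meant the steps of two public data sets, computed anew, that share its pattern of bonds formed, broken and changed in order between the same elements. The starting material is a small open chain with one nitrogen in the middle. That nitrogen carries one hydrogen and has a carbon-carbon double bond on each side of it, one at C8 and one at C2. C8 is bonded to the nitrogen and to C3, and it carries a terminal methylene through its double bond. C2 is bonded to the nitrogen and to a methyl group, and its double bond runs to C1, a terminal methylene carbon with two hydrogens. C3 is the carbon of the carboxylic acid group, with its carbonyl oxygen and its hydroxyl group, and C3-C8 is its one link to the chain. The whole acid group changes its place: C3-C8 breaks, and C3 is joined to C1 by the new bond C3-C1. C8-C2 forms between the two carbons that flank the nitrogen, and C2-C1 drops to a single bond. The double bond from C8 to its terminal methylene stands on both sides of the arrow. Nothing enters or leaves, as one molecule goes in and one comes out, with the same atoms. At the saddle point the reacting atoms form a ring of four atoms. The product holds a new three-membered ring of C8, C2 and the nitrogen, with the methylene on C8 outside it. C2 is now a stereocentre bearing the methyl group and C1, and C1 is a methylene carrying the acid group. On geometries from B3LYP-D3(BJ)/def2-SVP throughout: electronic energies in the gas phase, with barriers from the minimum at the reactant end of the path. This step's barrier is 99.7 kcal/mol at B3LYP/def2-SVP and 99.0 kcal/mol at B3LYP-D3(BJ)/def2-SVP: it moves by -0.7 kcal/mol. The class's own record, 256 steps computed alike: a median move of -0.5 kcal/mol, eight of ten from -1.8 kcal/mol to +0.2 kcal/mol: this step lies inside that span. A small median move, -0.5 kcal/mol: what counts on a next step of this class computed alike is the allowance, 1.3 kcal/mol around the barrier at B3LYP/def2-SVP with the median added: it held in eight of ten or more of these steps. For this step too the sum came within the allowance: 99.2 kcal/mol, 0.2 kcal/mol from its barrier at B3LYP-D3(BJ)/def2-SVP; without the median added the miss is 0.7 kcal/mol; this step is itself among the 256 steps counted. This step's barrier is better taken from ωB97M-V/def2-TZVP, which on the same geometries gives 91.4 kcal/mol.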